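`Cl[C:4]1=[CH:2]C[CH:7]=[CH:8]1.N#C[C:9]#[C:3]C#N`

A ring of six reacting atoms, C2, C4, C8, C7, C3 and C9, stands at the saddle point of the reaction `Cl[C:4]1=[CH:2]C[CH:7]=[CH:8]1.N#C[C:9]#[C:3]C#N>>N#C[C:9]1=[C:3](C#N)[C@H:7]2C[C@@H:2]1[C:4](Cl)=[CH:8]2`. The step drawn here, read from left to right, is a Diels-Alder reaction with an alkyne as the dienophile.

The diene is a five-membered ring of carbon atoms. Its two double bonds are C2-C4 and C8-C7, and the single bond C4-C8 joins them. C2 and C7 are the two termini of the diene, and one unlabelled methylene carbon completes the ring between them. C4 carries a chlorine atom, while C2, C7 and C8 carry one hydrogen each. The chlorine therefore stands on an inner carbon of the diene, directly bonded to the terminus C2. The other terminus, C7, is bonded to C8, which carries hydrogen.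

The dienophile is dicyanoacetylene. Its triple bond is C9-C3, each of these two carbons carries one cyano group, and the molecule has no hydrogen atom.

Two bonds form, C2-C9 and C7-C3, and each joins a terminus of the diene to a carbon of the alkyne. C9-C3 drops from a triple to a double bond. C2-C4 drops to a single bond, and C8-C7 drops to a single bond as well. C4-C8 rises to a double bond. No bond breaks as drawn.

The product is bicyclic, with the methylene carbon as a one-atom bridge between C2 and C7. Each of these two bridgehead carbons keeps its hydrogen and now bears a new bond to a carbon that carries a cyano group. The chlorine now stands on a carbon of the new double bond C4-C8.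

B3LYP-D3(BJ)/def2-SVP for energies, geometries and harmonic frequencies alike, ideal gases at 298.15 K and 1 atm each; in this class two molecules meet at the saddle point, and barriers count from the separated molecules. Added here are the changes in zero-point energy and thermal enthalpy and the entropy term, which is minus the temperature times the change in entropy. A correction of +12.0 kcal/mol leads from 7.2 kcal/mol in electronic energy to 19.2 kcal/mol in free energy. Two molecules become one unit at the saddle point, so free motion turns into vibration: the entropy term alone comes to +11.4 kcal/mol. Four in five of 78 counted reactions of the class show a correction from +11.3 kcal/mol to +12.6 kcal/mol, median +12.2 kcal/mol; here it lies inside that range. Among these reactions a correction of +12.2 kcal/mol brought the electronic barrier to the one in free energy, within a margin of 0.9 kcal/mol, in at least four cases in five. 7.2 kcal/mol plus 12.2 kcal/mol makes 19.4 kcal/mol; computed: 19.2 kcal/mol; the gap, 0.2 kcal/mol, lies inside the margin.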